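How high is the climb for this pair of molecules, and what does the transition state look like: `C[C:6]1=[CH:5][CH:2]=[CH:8]C1.CCC[CH:9]=[O:1]>>CCC[C@H:9]1[C@H:8]2C[C@:6](C)([CH:5]=[CH:2]2)[O:1]1`?

The first thought on seeing these structures would be that a ring diene should add across the carbonyl group of an aldehyde. The step drawn here, read from left to right, is a hetero-Diels-Alder reaction of a diene with a heterodienophile. To fix the names, partner A is `C[C:6]1=[CH:5][CH:2]=[CH:8]C1`, which bears C2, C5, C6 and C8, and partner B is `CCC[CH:9]=[O:1]`, which bears O1 and C9.

Let us read the drawings before anything else. Partner A is a ring of five atoms, with a methyl group on C6 and a hydrogen on C8. Partner B carries a propyl chain on C9, and C9 is double-bonded to O1. Two bonds form, C8-C9 and C6-O1. As drawn, C2-C5 rises to a double bond, while C5-C6, C8-C2 and C9-O1 drop to single bonds. The path treated here is the exo one, and the reacting atoms form a ring of six atoms at its transition state.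

What could someone work out from this alone? The forecaster reasoned that C9 would be the electrophilic end of the carbonyl group. It thought that C8 would be the natural nucleophilic partner for C9. O1 should then bond to C6. The forecaster argued that the methyl group on C6 would stabilize positive character there, so C6-O1 could stay well behind C8-C9. The forecaster concluded that the two forming bonds should be clearly unequal in length at the transition state.

The height of the climb came next. The forecaster reasoned that an aldehyde with no acid to activate it would be a weak partner, and that this would push the barrier up. It expected a moderately exothermic reaction, and it inferred that the transition state should lie near the middle of the path.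

Now for the calculation. What follows is electronic energy at ωB97X-D/def2-TZVP on geometries from B3LYP-D3(BJ)/def2-SVP in the gas phase, with each barrier counted from the separated molecules, wherever nothing else is named. The calculation finds a reaction energy of -9.6 kcal/mol at ωB97X-D/def2-TZVP//B3LYP-D3(BJ)/def2-SVP in the gas phase, in electronic energy, between the separate, relaxed molecules of the two sides for the whole step. The climb to the transition state comes out as a barrier of 21.7 kcal/mol at ωB97X-D/def2-TZVP//B3LYP-D3(BJ)/def2-SVP in the gas phase, in electronic energy, above the separated molecules. The blind forecast of 26.0 kcal/mol for the barrier in electronic energy above the separated molecules at ωB97X-D/def2-TZVP//B3LYP-D3(BJ)/def2-SVP in the gas phase was 4.3 kcal/mol too high.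

Which orbitals face each other as the partners meet? Partner A has the HOMO of partner A at -5.7 eV at B3LYP-D3(BJ)/def2-SVP, and partner B has the LUMO of partner B at -0.7 eV at B3LYP-D3(BJ)/def2-SVP. The gap from the HOMO of partner B to the LUMO of partner A at B3LYP-D3(BJ)/def2-SVP, 6.5 eV, is larger than the gap from the HOMO of partner A to the LUMO of partner B at B3LYP-D3(BJ)/def2-SVP, 5.0 eV. Before we go on to charges and bonds, a word on terms: bond orders are Wiberg bond orders in the IAO basis and charges are IAO charges, at B3LYP-D3(BJ)/def2-SVP. Charge moves between the partners on the way up: partner A has given up 0.28 e of charge at the transition state, and partner B has taken up 0.28 e of charge at the transition state.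

Now take the two new bonds one at a time. The optimised saddle point has C8-C9 at 1.95 Å at the transition state. The forecast of 2.05 Å for C8-C9 was 0.10 Å too long, which counts as a hit. The same structure has C6-O1 at 2.13 Å. The forecast of 2.25 Å for C6-O1 was 0.12 Å too long, which counts as a hit. For scale, the finished ring has C8-C9 at 1.57 Å at the product end of the path and C6-O1 at 1.46 Å.

Bond orders tell us how far each change has come. The two forming bonds show a C8-C9 bond order of 0.52 at the transition state and a C6-O1 bond order of 0.29. Within the diene, the computed structure has a C2-C5 bond order of 1.47, a C8-C2 bond order of 1.32 and a C5-C6 bond order of 1.39. The old carbonyl bond stands with a C9-O1 bond order of 1.40. Counted against the two ends of the path, C8-C9 has made 54% of its change in bond order, and C6-O1 has made 32% of its change in bond order. On average the two forming bonds stand at 43% of their change in bond order. The path has a single stage. As for where this saddle point lies along that path, the blind forecast that the transition state would be central holds: this is a central transition state.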